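Student: How high is the barrier for the break-up of `COC(C)(C)NN=O` into `CC(C)=N` and `CON=O`, and how well could somebody have guessed it from the drawing alone?

Let us begin with what the forecaster could see, and what was hidden. It had the labelled structures, `C[O:1][C:5](C)(C)[NH:3][N:7]=O>>C[C:5](C)=[NH:3].C[O:1][N:7]=O`, the list of bonds that change, the method and the medium. It had no energy, no length and no bond order from any calculation.

The drawing itself says quite a lot. O1 carries a methyl group and sits on C5, which also bears two methyl groups and N3. N3 carries a hydrogen and the nitroso nitrogen N7. On the way to the products C5-O1 breaks and N3-N7 breaks. O1-N7 forms. C5-N3 rises to a double bond. The reacting atoms C5, O1, N7 and N3 close a ring of four atoms at the transition state, so the methoxy group is handed across from carbon to nitrogen within one small ring.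

Now the forecast. The forecaster reasoned that a ring of four atoms would usually be costly. It expected some relief from the substituents, because positive charge growing on C5 should be steadied by the two methyl groups and by the lone pair of N3. The forecaster thought that N7 would take on the character of a cation as its bond to N3 lengthens, and that it would then be well placed to receive the leaving oxygen. The forecaster pictured a tight contact of two oppositely charged fragments, and it expected this polar character to ease the passage. It held that two bonds would still need breaking within a constrained ring, so that a good part of the cost should remain. On the position of the saddle point the forecaster argued that two bonds would be largely broken while the new one would be only partly made, so it guessed a place near the middle of the path. For the lengths it expected a strongly stretched bond between C5 and O1. The forecaster assumed that the bond between the two nitrogens would be weak from the start, and it guessed a somewhat less stretched value there.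

What does the calculation give? Start with geometry. In the starting minimum it finds C5-O1 measuring 1.41 Å at the reactant end of the path and N3-N7 measuring 1.33 Å. The saddle point shows lengths of 2.04 Å for O1-N7 and 1.93 Å for N3-N7 and 2.04 Å for C5-O1 at the transition state, and it has a single imaginary frequency of 341i cm-1. Within that mode, C5-O1 makes up 68% of the stretching of the three forming and breaking bonds in the imaginary mode.

To ask how far each bond has come we need a measure: the bond orders are of Wiberg's kind, in the IAO basis and the charges are IAO charges, at B3LYP-D3(BJ)/def2-SVP. By that measure C5-O1 has covered 70% of the way to its product bond order at the transition state, and N3-N7 has covered 64% of the way to its product bond order. For the new bond, O1-N7 has covered 35% of the way to its product bond order. The fourth bond of the ring appears as C5-N3 with a bond order of 1.46. On the sequence, along the path C5-O1 changes before O1-N7, and along the path the bonds change in one stage. The charges speak to the polar idea: the calculation gives O1 with a charge of -0.39 e at the reactant end of the path and O1 with a charge of -0.49 e at the transition state. For the carbon it gives C5 with a charge of 0.31 e at the reactant end of the path and C5 with a charge of 0.31 e at the transition state.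

Now the energy, with its convention stated once: barriers are counted from the minimum at the reactant end of the path; unless something else is named they are given in electronic energy, in the gas phase, at ωB97M-V/def2-TZVP//B3LYP-D3(BJ)/def2-SVP. The calculation arrives at a barrier of 55.8 kcal/mol in electronic energy above the minimum at the reactant end of the path at ωB97M-V/def2-TZVP//B3LYP-D3(BJ)/def2-SVP in the gas phase. The step as a whole comes with a reaction energy of 14.7 kcal/mol in electronic energy between the minima at the two ends of the path at ωB97M-V/def2-TZVP//B3LYP-D3(BJ)/def2-SVP in the gas phase.

That leaves the guesses, one at a time. On the height: the blind forecast of 32.0 kcal/mol for the barrier in electronic energy above the minimum at the reactant end of the path at ωB97M-V/def2-TZVP//B3LYP-D3(BJ)/def2-SVP in the gas phase came out 23.8 kcal/mol too low. On where the saddle point lies: the blind forecast that the transition state would be central holds: the saddle point is central. On the bond between the two nitrogens: the blind forecast of 1.85 Å for N3-N7 at the transition state came out 0.08 Å too short, which counts as a hit. On the bond from carbon to oxygen: the forecast of 2.05 Å for C5-O1 came out 0.01 Å too long, which counts as a hit.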